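`C[C@]1(C(F)(F)F)C[C@H:1]2[CH:8]=[N:6][C@@H:4]1[N:2]=[N:7]2`

Both molecules are drawn with a methyl group and one further group on the carbon next to C4: a trifluoromethyl group in `C[C@]1(C(F)(F)F)C[C@H:1]2[CH:8]=[N:6][C@@H:4]1[N:2]=[N:7]2`, an acetyl group in `CC(=O)[C@@]1(C)C[C@H:1]2[CH:8]=[N:6][C@@H:4]1[N:2]=[N:7]2`. That carbon is saturated and stands outside the reacting atoms, so the changed group sits one carbon away from C4.

The step is the same in both. C1-N7 and N2-C4 break, and N7 and N2 leave as dinitrogen. C1-C8 rises to a double bond, C4-N6 rises to a double bond, N2-N7 rises to a triple bond, and N6-C8 drops to a single bond.

What should the changed group do to the barrier? The forecaster reasoned that neither group would conjugate with the new pi system, since the carbon bearing it is saturated. It expected a partial positive charge on C4 at the transition state. The forecaster argued that the trifluoromethyl group should disfavour that charge somewhat more than the acetyl group. The forecaster judged that the acetyl oxygen could offer weak stabilisation through space. The two barriers should then lie close, and the acetyl member should have the lower one.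

Unless something else is named, an energy here is an electronic energy at ωB97M-V/def2-TZVP on geometries from B3LYP-D3(BJ)/def2-SVP in the gas phase, and a barrier is counted from the reactant at its lowest located minimum. On the order of the two members, the blind forecast that the acetyl member would have the lower barrier does not hold: the barrier in electronic energy above the reactant at its lowest located minimum at ωB97M-V/def2-TZVP//B3LYP-D3(BJ)/def2-SVP in the gas phase for the acetyl member, 11.4 kcal/mol, is higher than that for the trifluoromethyl member, 10.3 kcal/mol. The blind forecast of 1.0 kcal/mol for the gap by which the acetyl member would lie below the other, both barriers taken in electronic energy above the reactant at its lowest located minimum at ωB97M-V/def2-TZVP//B3LYP-D3(BJ)/def2-SVP in the gas phase, came out 2.1 kcal/mol too large. Between the two members, the barrier in electronic energy above the reactant at its lowest located minimum at ωB97M-V/def2-TZVP//B3LYP-D3(BJ)/def2-SVP in the gas phase of the trifluoromethyl member lies 1.1 kcal/mol below that of the acetyl member.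

What do the two transition states look like? Charges are IAO charges and bond orders are Wiberg bond orders in the IAO basis, at B3LYP-D3(BJ)/def2-SVP. Of the two breaking bonds, N2-C4 is the one at the carbon beside the changed group, and C1-N7 is the one at the other bridgehead. How long is each?

N2-C4 at the transition state of the trifluoromethyl member, 1.80 Å, is shorter than C1-N7, 1.85 Å. N2-C4 at the transition state of the acetyl member, 1.79 Å, is shorter than C1-N7, 1.87 Å. Across the pair, the two members are about the same in the C1-N7 distance, the N2-C4 distance, the charge on C1, the charge on N7, the charge on N2 and the charge on C4, all at the transition state.

How evenly do the two bonds change in the trifluoromethyl member? At the transition state of the trifluoromethyl member, C1-N7 and N2-C4 are about equally far along.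

Where does the saddle point lie on the path? The transition state is early in both members.

Where does each member end up? The reaction energy in electronic energy between the separate, relaxed molecules of the two sides at ωB97M-V/def2-TZVP//B3LYP-D3(BJ)/def2-SVP in the gas phase for the acetyl member, -32.8 kcal/mol, is higher than that for the trifluoromethyl member, -35.9 kcal/mol.

The two transition states also carry a second pair of barriers, and here the barrier in electronic energy above the reactant at its lowest located minimum at B3LYP-D3(BJ)/def2-SVP in the gas phase for the acetyl member, 7.9 kcal/mol, and that for the trifluoromethyl member, 7.1 kcal/mol, are about the same.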